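Seeing `C[C:6](=[O:2])C[C:9](O)(O)[C:5](=O)[OH:7]` drawn next to `C[C:6]1([OH:2])C[C:9]1(O)O` and `O=[C:5]=[O:7]`, the forecaster thought of a fragmentation that closes a ring in the same step. The drawn structures show what has to happen. C9-C5 breaks and the acid carbon leaves as carbon dioxide. C9-C6 forms and closes a three-membered ring. The acid proton H7 changes oxygens: O7-H7 breaks and O2-H7 forms. The six atoms H7, O7, C5, C9, C6 and O2 make up the ring of the transition state.

The forecaster reasoned that a ring of six atoms would let the proton pass comfortably from one oxygen to the other. It reasoned that protonation of the ketone oxygen should help the ketone carbon accept the new bond. Against this, the forecaster argued that closing a three-membered ring would ask for a demanding geometry with poor orbital alignment. It expected the barrier to stand well above that of a simple proton transfer. For the geometry, the forecaster pictured the departing carbon-carbon bond as stretched yet still present, and it expected the new carbon-carbon bond to be still long. Bond making and bond breaking should then have come about equally far, so the forecaster concluded that the saddle point would lie in the middle of the path.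

Now to the calculated geometry. At the starting minimum the calculation gives C9-C5 at 1.56 Å at the reactant end of the path and O7-H7 at 1.00 Å. At the saddle point it gives 2.06 Å for C9-C6 and 1.04 Å for O2-H7 and 2.12 Å for C9-C5 and 1.46 Å for O7-H7 at the transition state. The closed ring then shows C9-C6 at 1.50 Å at the product end of the path.

How far has each bond come at that point? A word on terms: by bond order is meant the Wiberg bond order in the IAO basis, by charge the IAO charge, at B3LYP-D3(BJ)/def2-SVP. By the calculation, C9-C6 stands at 28% of its change in bond order at the transition state, and C9-C5 stands at 55% of its change in bond order. By this measure the breaking carbon-carbon bond is ahead of the forming one, against the forecast that they would have come about equally far. For the proton, O2-H7 stands at 69% of its change in bond order, and O7-H7 stands at 68% of its change in bond order. Over the whole set, on average the four forming and breaking bonds stand at 55% of their change in bond order. On the course of the path, the calculation finds that along the path the bonds change in one stage.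

What does the step cost? On conventions: what follows is electronic energy at ωB97M-V/def2-TZVP on geometries from B3LYP-D3(BJ)/def2-SVP in the gas phase wherever nothing else is named, with each barrier counted from the minimum at the reactant end of the path. The calculation gives a 59.2 kcal/mol barrier in electronic energy above the minimum at the reactant end of the path at ωB97M-V/def2-TZVP//B3LYP-D3(BJ)/def2-SVP in the gas phase. For the balance between the two ends it gives a reaction energy of 16.2 kcal/mol in electronic energy between the minima at the two ends of the path at ωB97M-V/def2-TZVP//B3LYP-D3(BJ)/def2-SVP in the gas phase.

The verdicts come item by item. On the bond that closes the ring: the blind forecast of 2.20 Å for C9-C6 at the transition state came out 0.14 Å too long, which counts as a hit. On the bond to the departing carbon: the forecast of 2.15 Å for C9-C5 came out 0.03 Å too long, which counts as a hit. On the place of the saddle point: the blind forecast that the transition state would be central holds: the saddle point is central. On the height of the climb: the blind forecast of 42.0 kcal/mol for the barrier in electronic energy above the minimum at the reactant end of the path at ωB97M-V/def2-TZVP//B3LYP-D3(BJ)/def2-SVP in the gas phase came out 17.2 kcal/mol too low.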